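`c1(cc(C(C)C)n(-c2cc(ccc2)-c2ccccc2)[c:7]c1OC[CH:1]=[CH2:9])=O`

On the board we have the ring carbon C7, flanked by the ring nitrogen and by the ring carbon that carries the allyl ether, as drawn in `c1(cc(C(C)C)n(-c2cc(ccc2)-c2ccccc2)[c:7]c1OC[CH:1]=[CH2:9])=O>>CC(c1n(-c2cccc(-c3ccccc3)c2)[c:7]2[C@H:1](COc2c(=O)c1)[CH2:9])C`. The ring nitrogen bears an aryl group, and its other ring neighbour bears the isopropyl group. The allyl ether brings the alkene, with C1 as its internal carbon and C9 as its terminal methylene. One new bond is needed: C1-C7 forms, and C9-C1 falls to a single bond. The change drawn is a closure of a five-membered ring by an aryl radical on an allyl group.

What would we expect from the structures alone? The forecaster reasoned that C7 would be a very reactive sigma radical, high in energy and unstabilised by the ring pi system. It expected the trade of a weak alkene pi bond for a strong new carbon-carbon bond to pay strongly. The forecaster concluded that the transition state should be early, with a long forming bond and little distortion of the alkene. The forecaster judged that the short tether with its oxygen would let the alkene reach the in-plane radical orbital at small cost. The ring nitrogen should make the radical slightly more electrophilic, and that should help the addition a little. The forecaster reasoned that freezing the allyl rotors would add a small entropic penalty.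

Now let us turn to the calculation. A neural network potential named OrbMol v2 produced energies and coordinates. Barriers count from the minimum on the reactant side, as gas-phase free energy (1 atm, 298 K, low modes after Grimme).

For the forming bond we have a C1-C7 separation of 2.35 Å in the transition structure, and C1-C7 measuring 1.52 Å at the product end of the path. The blind guess of 2.30 Å for C1-C7 in the transition structure ended up 0.05 Å too short. The alkene bond shows C9-C1 measuring 1.32 Å at the path's start, C9-C1 measuring 1.34 Å at the saddle point and C9-C1 measuring 1.48 Å at the path's end.

How high is the climb? We get a barrier of 2.9 kcal/mol. The blind guess of 6.0 kcal/mol for the barrier came out 3.1 kcal/mol too high. And on the far side of the saddle point, we arrive at a -31.2 kcal/mol reaction energy from start to end of the path. The barrier comes from one initial conformer. The potential was built to copy ωB97M-V with def2-TZVPD.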